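Which bonds have to be made and broken in `CC[CH:9]=[N+:1]=[N-:5].CN(C)[CH:4]=[CH2:8]>>CC[C@H:9]1[N:1]=[N:5][C@H:4](N(C)C)[CH2:8]1`, and what can be said of its reaction energy?

Two new bonds have to be made, C9-C8 and N5-C4, and C9-N1 and C8-C4 each drops to a single bond. As drawn, from left to right, this step is a 1,3-dipolar cycloaddition of a diazo compound to an alkene.

On the left stand two molecules. The diazo compound is `CC[CH:9]=[N+:1]=[N-:5]`: its carbon C9 carries an ethyl group and one hydrogen, N1 bears the formal positive charge, and the end nitrogen N5 bears the formal negative charge. The alkene is `[CH2:8]=[CH:4]N(C)C`, with a dimethylamino group and one hydrogen on C4, and two hydrogens on the methylene end C8.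

On the right stands one molecule, `CC[C@@H:9]1[CH2:8][C@@H:4](N(C)C)[N:5]=[N:1]1`, a five-membered ring of C9, N1, N5, C4 and C8, in which the two ring nitrogens carry no formal charge and share a double bond. Each new bond ties an end of the diazo compound to an end of the alkene: carbon to carbon in C9-C8, nitrogen to carbon in N5-C4. C4 now holds two nitrogens, N5 and that of the dimethylamino group. C9 and C4 are both drawn as stereocentres in the product.

Throughout this class two molecules become one; for both reaction energies the reactant side's energy is taken off the product side's: a difference between the separate, relaxed molecules of the two sides; energies, geometries and harmonic frequencies alike come from B3LYP-D3(BJ)/def2-SVP, gas phase; free energies are for ideal gases at 298.15 K, each species at 1 atm. This step's reaction energy is -31.2 kcal/mol in electronic energy and -12.2 kcal/mol in free energy: a correction of +19.0 kcal/mol. +15.4 kcal/mol is the entropy term by itself: two freely moving molecules have become one, which trades translation and rotation for vibration; zero-point energy and thermal enthalpy make up the other +3.6 kcal/mol of the correction. Over 22,021 computed steps of every class in which two molecules become one (up to 28 non-hydrogen atoms), the median of the corrections is +18.1 kcal/mol and four in five fall between +16.1 kcal/mol and +19.7 kcal/mol; a step of an unknown class can go by this: add 18.1 kcal/mol to its electronic reaction energy, give or take 2.0 kcal/mol. That count is mostly of cycloadditions, though, and a whole class of any kind can lie outside its margin, often at about 15 kcal/mol. Set apart as this class, 719 counted steps show a median correction of +18.4 kcal/mol, with +17.2 kcal/mol to +19.5 kcal/mol for four in five; this step lies inside that range. On a further step of the class the estimate of the reaction energy in free energy is its electronic reaction energy plus 18.4 kcal/mol, give or take 1.2 kcal/mol, as far as that range reaches from the median; both margins are on the correction between the two kinds of energy, neither on the level's own error. For this step the coarser estimate is -13.1 kcal/mol, the computed value -12.2 kcal/mol: 0.9 kcal/mol away, inside the coarser rule's margin of 2.0 kcal/mol. The class's rule on this step: -31.2 kcal/mol plus 18.4 kcal/mol gives -12.8 kcal/mol, 0.6 kcal/mol from the computed -12.2 kcal/mol, inside the class's margin of 1.2 kcal/mol; of the two the class's rule lands nearer.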